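The forecaster could see the drawn structures, the list of bonds that change, and the method to be used. It could not see a single energy, length or bond order. The starting material is `N/N=C(/N)OO`, with labels `N/[C:5](=[N:3]/[NH2:9])[O:8]O`. C5 carries an amino group, a hydroperoxy group through O8, and a double bond to N3. N3 is joined to N9, and N9 bears H9. The products are `[H]/[N:9]=[N:3]/[C-:5]=[NH2+]` and `O[OH:8]`. Reading one side against the other, O8-H9 forms, C5-O8 breaks and N9-H9 breaks. The reacting atoms H9, N9, N3, C5 and O8 make up a ring of five atoms at the transition state. C5 ends up with only two neighbours and a formal negative charge, next to a formally positive nitrogen.

From that drawing the forecaster reasoned that the carbon fragment left behind would be a costly species. It thought the transition state should already pay for much of that cost, and it expected the five-atom ring to add to the bill. On the geometry, the forecaster argued that a step climbing to such a product should have a late transition state. It expected the carbon-oxygen bond to be largely gone there, and it pictured H9 as past the midpoint and closer to O8 than to N9. Its guessed distances for the two bonds to H9 would follow from that picture.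

Now to the optimised saddle point, starting with the hydrogen that moves. The starting geometry has N9-H9 measuring 1.02 Å at the reactant end of the path, and the saddle point has N9-H9 measuring 1.26 Å at the transition state. On this distance, the forecast of 1.32 Å for N9-H9 came out 0.06 Å too long, which counts as a hit. The other side of the transfer is the new bond to oxygen. The calculation finds O8-H9 measuring 1.24 Å, on the way to O8-H9 measuring 0.99 Å at the product end of the path. The blind forecast of 1.18 Å for O8-H9 at the transition state came out 0.06 Å too short, which counts as a hit. The bond from carbon to the leaving oxygen comes next: the computed structures show C5-O8 measuring 1.39 Å at the reactant end of the path and then C5-O8 measuring 2.10 Å at the transition state. The saddle point carries a single imaginary frequency of 1190i cm-1. Within that motion, O8-H9 makes up 54% of the stretching of the three forming and breaking bonds in the imaginary mode, and N9-H9 makes up 45% of the stretching of the three forming and breaking bonds in the imaginary mode, while C5-O8 makes up 1% of the stretching of the three forming and breaking bonds in the imaginary mode.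

Lengths say where the atoms are; how much bonding is left is a separate question. A word on definitions: charges are IAO charges and bond orders are Wiberg bond orders in the IAO basis, at B3LYP-D3(BJ)/def2-SVP. For the hydrogen transfer, N9-H9 has made 53% of its change in bond order at the transition state, and O8-H9 has made 54% of its change in bond order. For the leaving group, C5-O8 has made 73% of its change in bond order. The link between the two nitrogens has an N9-N3 bond order of 1.39. The charges tell where the electrons sit. O8 is found as O8 with a charge of -0.20 e at the reactant end of the path and O8 with a charge of -0.40 e at the transition state. For the carbon, the values are C5 with a charge of 0.38 e at the reactant end of the path and C5 with a charge of 0.17 e at the transition state. As an overall figure, on average the three forming and breaking bonds stand at 60% of their change in bond order. Regarding the place of the saddle point on the path, the blind forecast that the transition state would be late does not hold: this is a central transition state.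

What remains is the price of the step. For all energies here, energies are given in electronic energy at M06-2X/def2-TZVP//B3LYP-D3(BJ)/def2-SVP in the gas phase, unless something else is named, and a barrier is counted from the minimum at the reactant end of the path. The two ends of the path are separated by a reaction energy of 40.5 kcal/mol in electronic energy between the minima at the two ends of the path at M06-2X/def2-TZVP//B3LYP-D3(BJ)/def2-SVP in the gas phase. The climb to the saddle point comes out as a 58.0 kcal/mol barrier in electronic energy above the minimum at the reactant end of the path at M06-2X/def2-TZVP//B3LYP-D3(BJ)/def2-SVP in the gas phase. Against that number, the blind forecast of 49.0 kcal/mol for the barrier in electronic energy above the minimum at the reactant end of the path at M06-2X/def2-TZVP//B3LYP-D3(BJ)/def2-SVP in the gas phase came out 9.0 kcal/mol too low.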